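Given `n1c(c2c(CCCC[C@@]2(N)[C@](OC)([NH2+:3]CCC)[O-:2])o1)O.[O:9]=[c:4]1[nH:5]cccc1>>C1CCCc2onc(c2[C@@]1([C@]([NH:3]CCC)([OH:2])OC)N)O.[c:4]1([OH:9])cccc[n:5]1`, the forecaster thought of the pyridone as a bridge between the two charged centres of the substrate. In kind, the step is a proton relay via 2-pyridone which converts a zwitterionic tetrahedral adduct into the neutral one. The substrate `o1c2CCCC[C@](c2c(n1)O)([C@@]([O-:2])([NH2+:3]CCC)OC)N` carries a positive charge on N3 and a negative charge on O2. Both atoms sit on one tetrahedral carbon, which also bears a methoxy group, and N3 bears H3 and a propyl group. The pyridone `[nH:5]1[c:4](=[O:9])cccc1` bears H5 on N5, and O9 is its carbonyl oxygen on C4. Two bonds form, O2-H5 and H3-O9, and two break, N3-H3 and N5-H5. In the product `C1CCc2c([C@@](C1)([C@@]([OH:2])([NH:3]CCC)OC)N)c(no2)O`, O2 bears the former H5 and N3 is a neutral amine nitrogen. In the product `c1c[c:4]([OH:9])[n:5]cc1`, O9 bears the former H3 and N5 carries no hydrogen.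

The forecaster pictured N5 giving H5 to O2 while O9 takes H3 from N3. It reasoned that the substrate would be very high in energy with nothing around it to stabilise the separated charges. O2 should be an exceptionally strong base, and N3 should be a strong acid held close to it. The forecaster judged that neutralising the two charges would release a great deal of energy even after paying for the less favourable tautomer. It also assumed that the cyclic arrangement would need little reorganisation. The forecaster concluded that the barrier should be low.

For the bonds to hydrogen, the forecaster reasoned that the basicity of O2 would far exceed that of the pyridone nitrogen anion. N5-H5 should therefore be clearly stretched at the saddle point. The forecaster judged that the ammonium nitrogen and the carbonyl oxygen would have comparable proton affinities. The transfer of H3 should be close to balanced in isolation, and it should become favourable only as negative charge builds on the pyridone unit. N3-H3 should therefore be only moderately lengthened.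

The measure is gas-phase electronic energy, from the starting minimum, where nothing else is named; at the reactant end the molecules lie together as one complex. Both energies and geometries were computed with a neural network potential, OrbMol v2. This step has a 0.3 kcal/mol reaction energy between the path's two minima, where the products stay together as one complex. At this level and between these minima, the step does not give the large release of energy that the forecaster expected. The calculation shows a 6.8 kcal/mol barrier, and the blind guess of 2.5 kcal/mol for the barrier lay 4.3 kcal/mol too low. One initial conformer lies behind the barrier.

The four bonds to hydrogen come next, each compared across the pictures. Wiberg bond orders were computed with GFN2-xTB. On the forming side, H3-O9 at the saddle, 1.28 Å, is longer than O2-H5, 1.19 Å. The same saddle point carries an O2-H5 bond order of 0.46 in the transition structure, an H3-O9 bond order of 0.36 and an O9-C4 bond order of 1.32. The products have O2-H5 of length 1.00 Å at the end of the path and an H3-O9 distance of 1.00 Å at the end of the path. The two breaking bonds show an N3-H3 bond order of 0.51 in the transition structure and an N5-H5 bond order of 0.40. In the reactants the computed geometry has N3-H3 of length 1.05 Å at the reactant end and an N5-H5 distance of 1.05 Å in the path's first minimum. The computed saddle point shows N3-H3 of length 1.22 Å at the transition state. The guess of 1.15 Å for N3-H3 was 0.07 Å too short. For the bond from the pyridone nitrogen, the same structure has N5-H5 measuring 1.30 Å at the transition state, and the forecast of 1.30 Å for N5-H5 turned out right to the printed digit. The potential was fitted to ωB97M-V in def2-TZVPD. A fit to DFT on similar steps lowered the energy of the saddle point by three tenths of a kcal/mol.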